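`COC(=O)[C:9]1=[CH:8][CH:7]=[CH:3][CH2:4][S:1]1>>COC(=O)[C:9](/[CH:8]=[CH:7]\[CH:3]=[CH2:4])=[S:1]`

`C[Si](C)(C)O[C:9]1=[CH:8][CH:7]=[CH:3][CH2:4][S:1]1>>C[Si](C)(C)O[C:9](/[CH:8]=[CH:7]\[CH:3]=[CH2:4])=[S:1]`

One class holds both reactions shown: taken from left to right as drawn, either one is a six-electron ring opening of a 2H-thiopyran, in which the bond from sulfur to the saturated ring carbon breaks, to an open-chain thiocarbonyl compound with a cis middle double bond.

The single change between the two structures is the group on C9: a methoxycarbonyl group in the methoxycarbonyl member, a trimethylsiloxy group in the trimethylsiloxy member. The left-hand side of each reaction is a six-membered ring of one sulfur atom and five carbon atoms. In ring order from sulfur, the atoms are S1, C9, C8, C7, C3 and C4; C4 is the saturated methylene carbon, and the double bonds lie in C8-C9 and C3-C7. The right-hand side is an open chain that has S1 at one terminus and the methylene end C4 at the other. S1-C4 breaks, and the ring is gone. S1-C9 rises to a double bond, C4-C3 rises to a double bond, and C7-C8 rises to a double bond. C3-C7 drops to a single bond, and C8-C9 drops to a single bond. The varied group sits on C9 on both sides: on the left-hand side on a ring carbon bonded to S1, on the right-hand side on the thiocarbonyl carbon, in each case directly on an atom whose bonds change and next to S1, one end of the bond that breaks.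

Lower means further towards the negative; at 1.0 kcal/mol or less apart, two reaction energies are too close to call; what is compared throughout is the electronic reaction energy in the gas phase; both reaction energies are defined alike: the difference between the reactant and the product, each at its lowest located minimum, with the left-hand side subtracted; structures are not part of the comparison: reactants and products are those optimised at B3LYP-D3(BJ)/def2-SVP for both levels.

The methoxycarbonyl member's reaction energy at B3LYP-D3(BJ)/def2-SVP amounts to 19.2 kcal/mol, the trimethylsiloxy member's to 1.3 kcal/mol: the trimethylsiloxy member is lower in reaction energy by 17.9 kcal/mol.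

Taken at B3LYP-D3(BJ)/def2-TZVP, the reaction energy is 19.9 kcal/mol in the methoxycarbonyl member's case and 2.2 kcal/mol in the trimethylsiloxy member's, so that the trimethylsiloxy member lies 17.7 kcal/mol lower.

The difference, the trimethylsiloxy member's reaction energy less the methoxycarbonyl member's, is what a formal exchange would cost or give: the trimethylsiloxy member's reaction forwards together with the methoxycarbonyl member's backwards.

From B3LYP-D3(BJ)/def2-SVP to B3LYP-D3(BJ)/def2-TZVP, +0.7 kcal/mol is the shift of the methoxycarbonyl member's reaction energy and +0.9 kcal/mol that of the trimethylsiloxy member's: the difference goes from -17.9 kcal/mol to -17.7 kcal/mol, a change of 0.2 kcal/mol.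

From 242 reactions of this class 263 pairs were formed and counted: one reaction energy shifts by 0.6 kcal/mol and a pair's difference by 0.4 kcal/mol (median sizes); in eight pairs out of ten the difference changes by 0.7 kcal/mol at most; ranking is possible at B3LYP-D3(BJ)/def2-SVP for 222 pairs: at B3LYP-D3(BJ)/def2-TZVP the ranking comes out the same in 216, opposite in none, too close to call in 6; this pair is one of the pairs counted for the class.

If a pair is a new one of this class, the difference at B3LYP-D3(BJ)/def2-SVP serves as the estimate at B3LYP-D3(BJ)/def2-TZVP, to within 0.7 kcal/mol eight times out of ten; the ranking is kept in 216 of 222 ranked pairs; a difference changes by 0.4 kcal/mol in the median, a reaction energy on its own shifts by 0.6 kcal/mol: more, though not twice as much; what is measured is the change of level, not the error of either level.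

Held against that rule, this pair's difference changes by 0.2 kcal/mol, within the rule's 0.7 kcal/mol; at B3LYP-D3(BJ)/def2-SVP as at B3LYP-D3(BJ)/def2-TZVP, the lower reaction energy belongs to the trimethylsiloxy member.

How often such an estimate holds was counted on some computed cases of the class; for further cases it may hold less often.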